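Start with the groups in the reaction as drawn, `C[C@@H:7]1[CH2:5][C:8]([N+](=O)[O-])=[N:4]1>>C/[CH:7]=[N:4]/[C:8]([N+](=O)[O-])=[CH2:5]`: a nitro group sits on C8, a methyl group and a hydrogen on C7, two hydrogens on C5, and N4 carries no substituent.

The step drawn here, read from left to right, is a four-electron ring opening of a 1-azetine.

Now the reactant, atom by atom. The drawn molecule has a four-membered ring. Going round it: C7 is joined to C5, C5 to C8, C8 to N4 by the ring's double bond, and N4 back to C7. C7 is the one stereocentre in the drawing.

Note for later: where the groups stand relative to the bond that goes. The breaking bond is C5-C7. Its two ends are the methylene carbon C5 and the methyl-bearing carbon C7. The nitro group is on neither end. It sits on C8, the ring carbon right next to C5 and directly bonded to N4. So the methyl group is on a reacting atom at the end of the breaking bond, and the nitro group is on the reacting atom that stands between C5 and N4.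

What has to change, bond by bond. C5-C7 breaks, and that opens the ring. No bond forms between atoms that were unbonded in the reactant. C5-C8 rises to a double bond. N4-C7 rises to a double bond. C8-N4 drops to a single bond. So the double bond of the ring is gone from between C8 and N4, and two new double bonds stand on either side of the C8-N4 bond.

Reading the product along its chain: the methyl group on C7, C7 double-bonded to N4, N4 single-bonded to C8, C8 double-bonded to C5, which is now a methylene end. The nitro group is still on C8, and the methyl group is still on C7. No hydrogen moves: C7 keeps its one, C5 its two. The product is open-chain, with no ring, and the stereocentre at C7 is gone. The methyl group and C8 are drawn trans across the C7-N4 double bond. One molecule goes in, one comes out, and the two are isomers.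

Energies are electronic, at B3LYP-D3(BJ)/def2-SVP in the gas phase, counted from the minimum at the reactant end of the path; how far a bond has come means the share made of its change in Wiberg bond order between the path's two ends.

The barrier comes to 30.4 kcal/mol, the reaction energy to -9.7 kcal/mol.

The saddle point has C5-C7 at 2.12 Å (bond order 0.56).

45%: so far the breaking bond has come at the saddle point; over 284 steps of the class, computed alike, the median is 46%, and the middle eight tenths run from 44% to 50%: this step lies at the lower edge of that span, within a point of its end.

These steps split at their median reaction energy, -6.2 kcal/mol: the more downhill half has its saddle points at a median of 45%, the other half at 47%: in this class the bonds have come less far at the saddle points of the more downhill steps; this step is of the more downhill half.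

Beside two other classes computed alike, from the most downhill on, each with its median reaction energy and the median of how far the bonds have come at its saddle points: 196 steps of the kind a retro-Diels-Alder loss of dinitrogen from the bicyclic adduct of an azine and an alkene: -35.2 kcal/mol, 39%; 162 steps of the kind a [3,3]-sigmatropic rearrangement of an allylic cyanate or thiocyanate to an isocyanate or isothiocyanate: -29.8 kcal/mol, 38%; this step's own class, 284 steps: -6.2 kcal/mol, 46%.

A next step of this step's class has 4 points to allow for around the class's median: eight of ten or more of its steps keep within that; less far the more downhill that next step is.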